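`c1ccc(O[C:1]([CH:7]=[C:3]=[O:10])=[O:9])cc1.COC[CH:4]=[O:5]>>COC[C@@H:4]1[O:9][C:1](Oc2ccccc2)=[CH:7][C:3](=[O:10])[O:5]1`

`FC(F)(F)[C:1]([CH:7]=[C:3]=[O:10])=[O:9].COC[CH:4]=[O:5]>>COC[C@@H:4]1[O:9][C:1](C(F)(F)F)=[CH:7][C:3](=[O:10])[O:5]1`

Each of the two reactions drawn here, read from left to right, is a [4+2] cycloaddition of an alpha-oxoketene with a carbonyl compound to a 1,3-dioxin-4-one.

The aldehyde is the same in both reactions: methoxyacetaldehyde, with a methoxy group on the carbon next to its carbonyl. Its carbonyl carbon is C4 and its carbonyl oxygen is O5. The other partner in both is a ketene that carries a second carbonyl. C3 is the central ketene carbon, double-bonded to O10 and to C7. C7 bears one hydrogen and is joined to the carbonyl carbon C1, which holds O9.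

In the phenoxy member and the trifluoromethyl member alike, two bonds form: O9-C4 and C3-O5. No bond is drawn as breaking; the double bonds shift. C4-O5 drops to a single bond, O9-C1 drops to a single bond, C7-C3 drops to a single bond, and C1-C7 rises to a double bond.

The one group that changes sits on C1. The phenoxy member has a phenoxy group there, attached through its oxygen, and the trifluoromethyl member has a trifluoromethyl group, attached through its carbon. C1 is an end of neither new bond, but it is bonded directly to O9, which is.

Each product contains a six-membered ring. That ring runs from O5 to C3, C7, C1, O9 and C4, and back to O5. C3 holds O10 as a carbonyl, C1-C7 is the ring double bond, and C4 carries the methoxymethyl side chain. The changed group stands on C1 of the ring.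

The numbers compared are electronic energies in the gas phase; a barrier means, for both members, the height above the separated molecules; a gap is called only where it is larger than 1.0 kcal/mol; the geometries come from B3LYP-D3(BJ)/def2-SVP for both levels. The barriers at M06-2X/def2-TZVP are 4.5 kcal/mol for the phenoxy member and 3.3 kcal/mol for the trifluoromethyl member, a gap of 1.2 kcal/mol with the trifluoromethyl member as the lower. At ωB97M-V/def2-TZVP one finds a barrier of 2.6 kcal/mol for the phenoxy member and of 2.3 kcal/mol for the trifluoromethyl member, a gap of 0.3 kcal/mol: too close to call. The change from M06-2X/def2-TZVP to ωB97M-V/def2-TZVP moves the phenoxy member's barrier by -1.9 kcal/mol and the trifluoromethyl member's by -1.0 kcal/mol; the gap between the two, counted as the trifluoromethyl member's barrier less the phenoxy member's, changes from -1.2 kcal/mol to -0.3 kcal/mol, by 0.9 kcal/mol. Among 628 counted pairs that 377 reactions of the class form, barriers move by 1.3 kcal/mol in the median, gaps by 0.3 kcal/mol, each taken without its sign; in eight of ten pairs the gap moves by 0.6 kcal/mol at most; of the 302 pairs whose gap is called at M06-2X/def2-TZVP, the order at ωB97M-V/def2-TZVP is the same in 245, the reverse in none and too close to call in 57; this pair is among those counted. As for a further pair of this class, the gap at ωB97M-V/def2-TZVP is estimated as the gap at M06-2X/def2-TZVP, plus or minus 0.6 kcal/mol in eight cases of ten; against a gap's 0.3 kcal/mol, a barrier's own median move is 1.3 kcal/mol: twice as much or more; the 0.6 kcal/mol comes from the spread of the gaps' moves and says nothing of the error of either level. This pair's own move of the gap, 0.9 kcal/mol, lies beyond the 0.6 kcal/mol that covers eight cases of ten; and the order that is called at M06-2X/def2-TZVP cannot be called at ωB97M-V/def2-TZVP.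

How often such an estimate holds was counted on some computed cases of the class; for further cases it may hold less often.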